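In `C/[C:2](=[CH:7]/[C:3](C(F)(F)F)=[O:9])[O:5][C:8](=O)c1c(F)c(F)c(F)c(F)c1F>>C[C:2](/[CH:7]=[C:3](/C(F)(F)F)[O:9][C:8](=O)c1c(F)c(F)c(F)c(F)c1F)=[O:5]`, O9-C8 has to form and O5-C8 has to break. Notes for later, reading the reactant as drawn: it is an enol ester, and the useful way to read it is as a chain running from one oxygen to the other: O5, C2, C7, C3, O9. C2 carries a methyl group, holds O5 by a single bond and is double-bonded to C7. C7 is the one carbon of the chain with a hydrogen on it. C3 is a ketone carbon: it carries a trifluoromethyl group and is double-bonded to O9. The two ends of the chain differ, then, with methyl at the C2 end and trifluoromethyl at the C3 end. O5 links C2 to C8, the ester carbonyl carbon. C8 has its own carbonyl oxygen, which bears no label, and a benzene ring with a fluorine on each of its five remaining positions. In the same step, C2-O5 rises to a double bond, O9-C3 drops to a single bond, C3-C7 rises to a double bond and C7-C2 drops to a single bond. The product has its ester oxygen on C3, next to the trifluoromethyl group, and a methyl ketone at C2. For this reaction's class there is a card (the numbers of one class's reactions, counted together), made from 35 reactions that we computed ourselves; as drawn, each is a 1,5-shift of an acyl group between the two oxygens of an enol ester of a 1,3-dicarbonyl compound; all of them start from an enol formate, acetate or other ester formed at the acetyl group of a 1,3-diketone, or an enol acetate formed at the formyl group of a 3-oxoaldehyde; in all they have 14 to 23 non-hydrogen atoms. All energies here are electronic, at ωB97M-V/def2-TZVP//B3LYP-D3(BJ)/def2-SVP in the gas phase, and a barrier is measured from the minimum at the reactant end of the path. The card's barriers have a median of 14.5 kcal/mol; eight of ten lie between 12.4 kcal/mol and 16.6 kcal/mol. Tried on its own members, each left out in turn, the median of the others misses the calculated barrier by 1.1 kcal/mol on the mean; 77% of these estimates lie within two kcal/mol. Without this reaction in the count the card's median, its estimate, is 14.5 kcal/mol. This reaction's calculated barrier is 16.3 kcal/mol. That lies inside the span of the card's middle eight tenths. The estimate is 1.8 kcal/mol too low; this miss is larger than the card's mean error, 1.1 kcal/mol. At the saddle point, O9-C8 spans 1.67 Å to 1.78 Å over the card's middle eight tenths, is estimated at 1.75 Å and calculated at 1.75 Å; O5-C8 spans 1.68 Å to 1.80 Å over the card's middle eight tenths, is estimated at 1.76 Å and calculated at 1.76 Å.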